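Faced with the structures, the forecaster thought of the empty p orbital on boron as the feature that would make this step easy. The step as drawn is `C[B:2](C)[CH2:8]/[CH:4]=[CH:5]/F>>C[B:2](C)[C@H:5](F)[CH:4]=[CH2:8]`. As drawn, from left to right, this step is a 1,3-borotropic shift of an allylboron compound. B2 carries two methyl groups and is bonded to C8; C8 is joined to C4, and C4 is double-bonded to C5, which bears the fluorine. B2-C5 forms and B2-C8 breaks; C4-C5 drops to a single bond and C8-C4 rises to a double bond.

The forecaster pictured boron at the transition state roughly equidistant from the two terminal carbons. The three carbons between them would share one delocalised pi system. Fluorine on C5 should make that carbon a poorer donor toward boron, and that should slow the making of B2-C5. The forecaster concluded that the barrier would sit a little above that of the unsubstituted parent system. The same slow bond making was expected to nudge the transition state toward the product side. For the geometry the forecaster expected a fairly symmetric arrangement with both boron-carbon partial bonds stretched well past a normal single bond, and the forming bond should be slightly shorter than the breaking one. The forecaster judged the transition state central, since the three carbons would be delocalised and both bonds would be partly made.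

Energies come next. Energies are given in electronic energy at ωB97M-V/def2-TZVP//B3LYP-D3(BJ)/def2-SVP in the gas phase, unless something else is named, and a barrier is counted from the reactant at its lowest located minimum. For the overall change the calculation finds a 1.0 kcal/mol reaction energy in electronic energy between the separate, relaxed molecules of the two sides at ωB97M-V/def2-TZVP//B3LYP-D3(BJ)/def2-SVP in the gas phase. The step itself needs a barrier in electronic energy above the reactant at its lowest located minimum at ωB97M-V/def2-TZVP//B3LYP-D3(BJ)/def2-SVP in the gas phase that comes to 16.3 kcal/mol. The blind forecast of 15.0 kcal/mol for the barrier in electronic energy above the reactant at its lowest located minimum at ωB97M-V/def2-TZVP//B3LYP-D3(BJ)/def2-SVP in the gas phase was 1.3 kcal/mol too low, which counts as a hit.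

The geometry is the next question, beginning with the two bonds at boron. The ends of the path have B2-C8 at 1.59 Å at the reactant end of the path and B2-C5 at 1.59 Å at the product end of the path. Between these ends, the optimised structure has B2-C5 at 1.75 Å at the transition state. The forecast of 2.20 Å for B2-C5 was 0.45 Å too long. The bond that breaks stands at the saddle point as B2-C8 at 1.89 Å. The forecast of 2.25 Å for B2-C8 was 0.36 Å too long. B2-C5 at the transition state, 1.75 Å, is shorter than B2-C8, 1.89 Å.

Two further measures describe the electrons. The bond orders are of Wiberg's kind, in the IAO basis and the charges are IAO charges, at B3LYP-D3(BJ)/def2-SVP. What happens to the charges on the way to the saddle point? Boron carries 0.35 e on B2 at the reactant end of the path and 0.18 e on B2 at the transition state. The carbon that boron leaves carries -0.38 e on C8 at the reactant end of the path and -0.30 e on C8 at the transition state. The carbon that boron reaches carries 0.14 e on C5 at the reactant end of the path and 0.11 e on C5 at the transition state.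

How far has each bond travelled? The two bonds at boron appear as B2-C5 with a bond order of 0.64 and B2-C8 with a bond order of 0.53. The carbon chain shows C8-C4 with a bond order of 1.34 and C4-C5 with a bond order of 1.19. B2-C5 has covered 66% of the way to its product bond order, and B2-C8 has covered 46% of the way to its product bond order. At the transition state, B2-C8 is less advanced than B2-C5. On average the two forming and breaking bonds stand at 56% of their change in bond order at the transition state. The path has a single stage. The blind forecast that the transition state would be central holds: this is a central transition state.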